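`C/[N:8]=[N+:1](\C)[N-:7]C(=O)C(F)(F)F.C[Se][CH:5]=[CH2:6]`

N8-C6 and N7-C5 are the two bonds to be made in `C/[N:8]=[N+:1](\C)[N-:7]C(=O)C(F)(F)F.C[Se][CH:5]=[CH2:6]>>C[Se][C@H:5]1[N:7](C(=O)C(F)(F)F)[N:1](C)[N:8](C)[CH2:6]1`. The step drawn here, read from left to right, is a 1,3-dipolar cycloaddition of an azimine to an alkene. The azimine is an open chain of three nitrogen atoms, N8, N1 and N7, drawn with a double bond between N8 and N1 and a single bond between N1 and N7. Formal charges stand on two of these atoms: plus on the middle atom N1, minus on N7. N8 and N1 each bear a methyl group, and N7 bears a trifluoroacetyl group, bonded through its carbonyl carbon. The alkene is methyl vinyl selenide. Its C5 carries one hydrogen and, through selenium, the methylseleno group, and its C6 is a methylene end. The new bond N8-C6 joins the methyl-bearing end of the azimine to that methylene end, and the new bond N7-C5 joins the acylated nitrogen to the carbon that bears selenium. N8-N1 drops to a single bond, and C6-C5 drops to a single bond. The product is an uncharged five-membered ring running C5, N7, N1, N8, C6, with its three nitrogen atoms in a row, and C5 is a stereocentre drawn in one configuration. At the saddle point the reacting atoms form a ring of five atoms, and the shape is endo, with methylseleno as the reference group. Barriers are told in electronic energy, at B3LYP-D3(BJ)/def2-SVP; every barrier is taken from the separated molecules; no structure was relaxed in a solvent model: each such model acts on the gas-phase geometries as they are. In the gas phase this step's barrier is 2.2 kcal/mol; in a conductor-like polarizable continuum model of acetonitrile it is 8.7 kcal/mol; that makes a shift of +6.5 kcal/mol. Across the 203 steps counted in this class, the shifts centre on a median of +4.1 kcal/mol, with eight of ten inside +1.7 kcal/mol to +6.3 kcal/mol; this step belongs to those counted and lies above that span. Should a further step of the class come up, the class's rule gives that step's barrier in the conductor-like model of acetonitrile as the one in the gas phase plus 4.1 kcal/mol, the margin being 2.4 kcal/mol, the span's greatest distance from the median; what the margin covers is the shift's spread among the counted steps, not a model's error; with 2.4 kcal/mol of margin on 4.1 kcal/mol, eight cases of ten share the sign of the shift, while its size runs from +1.7 kcal/mol to +6.3 kcal/mol. Worked through for this step, 2.2 kcal/mol plus 4.1 kcal/mol equals 6.3 kcal/mol; the barrier computed in the conductor-like model of acetonitrile is 8.7 kcal/mol, and that leaves 2.4 kcal/mol, inside the margin; the barrier in the gas phase, left as it is, lies 6.5 kcal/mol from the value computed in the conductor-like model of acetonitrile; a step past the span's end nearer the median may still be inside the margin, which goes by the longer side. With the geometries unchanged, a better level, ωB97M-V/def2-TZVP, gives this step a gas-phase barrier of 9.6 kcal/mol.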